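I look at `Br[C:1]([O:5][CH2:7][CH:2]=[CH2:9])=[CH2:4]` and ask what a forecaster with only the drawing would think. The forecaster thought of a pericyclic shift, with all the bonds changing in one go. Let me set down the frame before I follow that reasoning.

The atoms that matter are C4, C1, O5, C7, C2 and C9. C4 is a methylene end, doubly bonded to C1. C1 carries the bromine and the ether oxygen O5. O5 is tied to the methylene carbon C7. C7 is joined to C2, and C2 is doubly bonded to the methylene end C9. The product is `Br[C:1](=[O:5])[CH2:4][CH2:9][CH:2]=[CH2:7]`. So I can read the changes straight off the drawings. C4-C9 forms. O5-C7 breaks. C1-O5 rises to a double bond. C7-C2 rises to a double bond. C4-C1 drops to a single bond. C2-C9 drops to a single bond. At the transition state the reacting atoms make a ring of six atoms, a chair.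

Now the forecast. The forecaster reasoned that the bromine on C1 could feed its lone pairs into C1 as the carbon-oxygen bond loosens. It reasoned that the inductive pull of the bromine should also help the developing carbonyl group a little. The forecaster concluded that both effects would give a somewhat dissociative transition state. The breaking bond was expected to be stretched a bit beyond what the parent ether without bromine would show, and the forming carbon-carbon bond was expected to be still fairly long. For the barrier, the forecaster assumed a value for the parent ether and expected the bromine to bring it down slightly. For the look of the transition state, the forecaster judged that the breaking and the making would both stand about midway, with the double bonds midway in their migration too. It would therefore be neither on the reactant side nor on the product side, and the guess was central.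

That is the forecast. I go to the calculation, one item at a time.

I take the breaking bond as my starting point. The minimum has O5-C7 measuring 1.44 Å at the reactant end of the path. The saddle point has O5-C7 measuring 1.89 Å at the transition state. On this length, the forecast of 1.95 Å for O5-C7 is 0.06 Å longer than the calculated value and counts as a hit.

Then the forming bond. The optimised saddle point shows C4-C9 measuring 2.47 Å. The completed bond appears as C4-C9 measuring 1.54 Å at the product end of the path. The blind forecast of 2.28 Å for C4-C9 at the transition state is 0.19 Å shorter than the calculated value.

Lengths are one measure. Bond orders are the other, and I need a convention for them: bond orders are Wiberg bond orders in the IAO basis and charges are IAO charges, at B3LYP-D3(BJ)/def2-SVP. The two bonds that form and break carry a bond order of 0.45 for O5-C7 at the transition state and a bond order of 0.25 for C4-C9. The four bonds of the frame come next. On the oxygen side I find a bond order of 1.44 for C1-O5 and a bond order of 1.56 for C4-C1. On the allyl side I find a bond order of 1.34 for C7-C2 and a bond order of 1.61 for C2-C9.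

How far along is each bond? O5-C7 stands at 50% of its change in bond order. C4-C9 stands at 25% of its change in bond order. As for the sequence, along the path C4-C9 lags behind O5-C7. Also, on average the two forming and breaking bonds stand at 38% of their change in bond order at the transition state. Where the transition state lies on the path: the blind forecast that the transition state would be central does not hold: the transition state is early.

Now the energies. I fix the convention once: energies are given in enthalpy at M06-2X/def2-TZVP//B3LYP-D3(BJ)/def2-SVP in the gas phase, unless something else is named, and a barrier is counted from the minimum at the reactant end of the path. What does the step give back overall? The calculation finds a reaction energy in enthalpy between the minima at the two ends of the path at M06-2X/def2-TZVP//B3LYP-D3(BJ)/def2-SVP in the gas phase that comes to -27.5 kcal/mol.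

The barrier remains. I check how it spreads over the functionals. One functional yields a barrier in enthalpy above the minimum at the reactant end of the path at PBE0-D3(BJ)/def2-TZVP//B3LYP-D3(BJ)/def2-SVP in the gas phase that comes to 17.0 kcal/mol. Another yields a barrier in enthalpy above the minimum at the reactant end of the path at ωB97M-V/def2-TZVP//B3LYP-D3(BJ)/def2-SVP in the gas phase that comes to 20.8 kcal/mol. The one I keep as reference is a barrier in enthalpy above the minimum at the reactant end of the path at M06-2X/def2-TZVP//B3LYP-D3(BJ)/def2-SVP in the gas phase that comes to 21.5 kcal/mol. Against that value, the blind forecast of 27.0 kcal/mol for the barrier in enthalpy above the minimum at the reactant end of the path at M06-2X/def2-TZVP//B3LYP-D3(BJ)/def2-SVP in the gas phase lies 5.5 kcal/mol over the calculated value.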